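`CCC(=O)C[N+:9]([B-:1](F)(F)[CH2:6][CH:7]=[CH2:3])=[CH2:5]`

C3-C5 is the bond to be made and C6-B1 the bond to be broken in `CCC(=O)C[N+:9]([B-:1](F)(F)[CH2:6][CH:7]=[CH2:3])=[CH2:5]>>CCC(=O)C[N:9]([B:1](F)F)[CH2:5][CH2:3][CH:7]=[CH2:6]`. As drawn, from left to right, this step is a transfer of the allyl group from boron to the imine carbon within the adduct of an allylborane with an imine, over a ring of six, giving an aminoborane. The reactant is an uncharged molecule with two formal charges: B1 is drawn with a negative charge and N9 with a positive one, and a single bond joins the two atoms. B1 carries two fluorine atoms and the allyl group, attached through its methylene carbon C6. C7 is the middle carbon of that group, and C3 is its terminal methylene carbon, joined to C7 by a double bond. N9 is the imine nitrogen: it is double-bonded to the methylene carbon C5, and its remaining substituent is a methylene group attached to a ketone carbonyl, which also bears an ethyl group. In the same step, C3-C7 drops to a single bond, C7-C6 rises to a double bond and N9-C5 drops to a single bond. At the saddle point, B1, C6, C7, C3, C5 and N9 form the ring of six reacting atoms, in a chair. In the product, neither B1 nor N9 has a formal charge, C5 bears N9 and the new bond to C3, and C6 is the terminal methylene carbon of the alkene. Both barriers start from the reactant at its lowest located minimum; B3LYP-D3(BJ)/def2-SVP is the level of geometries, harmonic frequencies and energies alike; the gas is ideal, 1 atm, 298.15 K; in this class one molecule passes through the saddle point. To the electronic barrier are added the changes in zero-point energy and thermal enthalpy and the entropy term, which is minus the temperature times the change in entropy. +1.5 kcal/mol: that is the correction of this step, whose barrier is 4.2 kcal/mol in electronic energy and 5.7 kcal/mol in free energy. The entropy term alone comes to +1.9 kcal/mol: a single molecule keeps its translation and nearly all its rotation on the way to the saddle point. Among 192 steps of this class the correction runs from +1.0 kcal/mol to +2.4 kcal/mol in four cases of five, with +1.6 kcal/mol as its median; the step told here lies inside that range. Adding 1.6 kcal/mol to the electronic barrier of each of these steps gave the one in free energy to within 0.8 kcal/mol in at least four cases in five: the margin to keep. The rule's answer for this step is 5.8 kcal/mol, the calculated barrier 5.7 kcal/mol; they part by 0.1 kcal/mol: inside the margin.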